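Bonds to make and break in `O=C1[O:8][CH2:4][C@@:7]12C[O:3]2>>O=C1[O:8][C:7]12C[O:3][CH2:4]2`: O8-C7 and C4-O3 form, C7-O3 and O8-C4 break. Two carbon-oxygen bonds form and two carbon-oxygen bonds break: this pattern the step shares with the other members of its class, steps that start from one molecule, all from two public data sets, all recomputed alike. In the steps of one class the same bonds change and the same ones share an atom; the members have at most 9 non-hydrogen atoms.

The reactant is a spiro compound, two small rings sharing C7. One ring is a four-membered lactone: the carbonyl carbon, the ring oxygen O8, the methylene carbon C4 and C7. The other is an epoxide: C7, an unlabelled methylene carbon and O3. As drawn, C7 is bonded to the carbonyl carbon, C4, the unlabelled methylene carbon and O3, and it carries a stereo mark. C4 bears two hydrogens and is bonded to O8 and C7. O8 stands between the carbonyl carbon and C4, and O3 between C7 and the unlabelled methylene carbon. Each oxygen exchanges one carbon partner: O8 passes from C4 to C7, and O3 passes from C7 to C4. At the saddle point the reacting atoms O8, C7, O3 and C4 make a ring of four atoms. The product is again spiro at C7, with two new rings: a three-membered lactone of the carbonyl carbon, O8 and C7, and a four-membered oxetane of C7, the unlabelled methylene carbon, O3 and C4. C7 now bears O8 and has no stereo mark, and C4 bears O3.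

Barriers from the minimum at the reactant end of the path, in electronic energy, in the gas phase, on geometries optimised at B3LYP-D3(BJ)/def2-SVP. Between B3LYP-D3(BJ)/def2-SVP and ωB97M-V/def2-TZVP this step's barrier moves by +1.7 kcal/mol: from 65.9 kcal/mol to 67.6 kcal/mol. In its class, 127 steps computed alike, the same change comes to +3.4 kcal/mol in the median and to between +0.9 kcal/mol and +5.3 kcal/mol in eight of ten: this step lies inside that span. What carries over to a next step computed alike is the barrier at B3LYP-D3(BJ)/def2-SVP plus the class's median, with an allowance of 2.5 kcal/mol, as an estimate of the barrier at ωB97M-V/def2-TZVP: it held in eight of ten or more of these steps. Left as it stands, this step's 65.9 kcal/mol at B3LYP-D3(BJ)/def2-SVP lies 1.7 kcal/mol from its barrier at ωB97M-V/def2-TZVP; once the median is added the distance is 1.7 kcal/mol (the sum: 69.3 kcal/mol): within the allowance. This step is one of the 127 steps counted.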